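`[H]/[N:8]=[C:2](/N)[CH:9]=[O:1]`

A: Begin with the ring in which the bonds change. At the saddle point the reacting atoms O1, C9, C2 and N8 form a ring of four atoms.

B: Give me the structures.

A: The reactant is `[H]/[N:8]=[C:2](/N)[CH:9]=[O:1]`. C2 carries an amino group, is drawn with a double bond to N8, and is joined to the aldehyde carbon C9, which is drawn with a double bond to O1. The product is `N[C:2]12[O:1][CH:9]1[NH:8]2`.

B: Then the ends cross over. Which bonds are new?

A: C9-N8 forms and C2-O1 forms. C9-O1 drops to a single bond, and C2-N8 drops to a single bond. In the drawn product C2 and C9 are shared by two rings of three atoms each, one closed by the oxygen and one by the nitrogen.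

B: At which level were the geometries found?

A: The saddle point and the minima on both sides were optimised at B3LYP-D3(BJ)/def2-SVP in the gas phase. Every other level is a single point on those geometries.

B: Then the open questions are these. How high is the barrier at the geometry's own level? What does the dispersion term do to it? What does the change to the other named level do?

A: One convention before any energy: unless something else is named, an energy here is an electronic energy at B3LYP-D3(BJ)/def2-SVP in the gas phase, and a barrier is counted from the minimum at the reactant end of the path.

B: Shifts before barriers, please. Start with the dispersion term, which is what separates the two levels that share a basis set.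

A: The calculation finds that at B3LYP-D3(BJ)/def2-SVP, in electronic energy, the D3(BJ) dispersion term moves the barrier, counted from the minimum at the reactant end of the path, by 0.8 kcal/mol, which counts as about the same.

B: And the step to the remaining level?

A: Here going from B3LYP-D3(BJ)/def2-SVP to M06-2X/def2-TZVP//B3LYP-D3(BJ)/def2-SVP, in electronic energy in the gas phase, lowers the barrier, counted from the minimum at the reactant end of the path, by 6.2 kcal/mol.

B: Now the barriers themselves, in the same order of levels.

A: For this crossing of O1 to C2 and N8 to C9, the barrier in electronic energy above the minimum at the reactant end of the path in the gas phase, always with the saddle point and the minima on both sides as optimised at B3LYP-D3(BJ)/def2-SVP, comes to 87.5 kcal/mol at B3LYP-D3(BJ)/def2-SVP, 86.7 kcal/mol at B3LYP/def2-SVP and 81.4 kcal/mol at M06-2X/def2-TZVP.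

B: The product end of the path is still open. What is the reaction energy at the geometry's own level?

A: The computed path has a reaction energy of 86.0 kcal/mol in electronic energy between the minima at the two ends of the path at B3LYP-D3(BJ)/def2-SVP in the gas phase.

B: With the dispersion term left out?

A: The single points yield a reaction energy of 85.2 kcal/mol in electronic energy between the minima at the two ends of the path at B3LYP/def2-SVP//B3LYP-D3(BJ)/def2-SVP in the gas phase.

B: And at the last level?

A: There the same two minima show a reaction energy of 76.8 kcal/mol in electronic energy between the minima at the two ends of the path at M06-2X/def2-TZVP//B3LYP-D3(BJ)/def2-SVP in the gas phase.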